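`CCOC(=O)[C@H:3]([CH2:5][CH:2]=[CH2:6])[CH:7]=[CH2:1]>>CCOC(=O)/[CH:3]=[CH:7]/[CH2:1][CH2:6][CH:2]=[CH2:5]`

`c1ccc(O[C@H:3]([CH2:5][CH:2]=[CH2:6])[CH:7]=[CH2:1])cc1>>c1ccc(O/[CH:3]=[CH:7]/[CH2:1][CH2:6][CH:2]=[CH2:5])cc1`

The two reactions shown share their class: either one, taken from left to right as drawn, is a Cope rearrangement.

The ethoxycarbonyl member and the phenoxy member are built on the same six labelled carbons and make the same bond changes. On the left-hand side of each reaction, C3 carries one hydrogen, the varied group and two carbon arms: C7 with C1 at its end, and C5 with C2 and then C6 beyond it. On the right-hand side of each stands a straight chain of these carbons, in the order C3, C7, C1, C6, C2, C5. C6-C1 forms and C5-C3 breaks. C2-C5 rises to a double bond and C3-C7 rises to a double bond, while C6-C2 drops to a single bond and C7-C1 drops to a single bond. C3 is a stereocentre on the left-hand side and a doubly bonded carbon on the right-hand side.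

One group differs between the two reactions. The ethoxycarbonyl member has an ethyl ester joined to C3 through its carbonyl carbon, and the phenoxy member has a benzene ring joined to C3 through oxygen. On both sides of both reactions, that group sits directly on C3, an atom whose bonds change.

The reaction energies compared come from the single level B3LYP-D3(BJ)/def2-SVP, for the gas phase; right-hand side less left-hand side, taken between the reactant and the product, each at its lowest located minimum: that is either member's reaction energy; which member has the lower, that is the more negative, reaction energy is said only for differences above 1.0 kcal/mol; the structures of reactants and products were optimised once, at B3LYP-D3(BJ)/def2-SVP, and their harmonic frequencies come from that level too; free energy is meant at 298.15 K, with each molecule as an ideal gas at 1 atm.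

In electronic energy, -3.6 kcal/mol is computed as the reaction energy of the ethoxycarbonyl member, -2.4 kcal/mol as that of the phenoxy member: the ethoxycarbonyl member is lower in reaction energy by 1.2 kcal/mol.

The reaction energies in free energy are -3.9 kcal/mol (the ethoxycarbonyl member) and -2.7 kcal/mol (the phenoxy member); the difference comes to 1.2 kcal/mol, and the lower value belongs to the ethoxycarbonyl member.

The difference, the phenoxy member's reaction energy less the ethoxycarbonyl member's, is what a formal exchange would cost or give: the phenoxy member's reaction forwards together with the ethoxycarbonyl member's backwards.

From electronic energy to free energy, -0.3 kcal/mol is the shift of the ethoxycarbonyl member's reaction energy and -0.3 kcal/mol that of the phenoxy member's: the difference stays at +1.2 kcal/mol, the same to the tenth.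

Within the class (218 counted pairs from 172 reactions), this change of the kind of energy shifts a reaction energy by 0.6 kcal/mol and the difference within a pair by 0.7 kcal/mol, median sizes; in eight pairs out of ten the difference changes by at most 1.1 kcal/mol; of 157 pairs with a lower member in electronic energy, that member is still the lower in free energy in 135, the other one in none, and the call is too close in 22; this pair was itself counted.

If the pair is a new one of this class, no correction is applied: the difference in electronic energy is taken over in free energy, and eight times out of ten that misses by 1.1 kcal/mol or less; the lower member stays the lower in 135 of 157 pairs that can be ranked; here the difference is no steadier than a single reaction energy, whose median shift is 0.6 kcal/mol against 0.7 kcal/mol; the 1.1 kcal/mol reflects how the differences scatter, not how accurate the harmonic treatment is.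

In this pair the difference is the same to the tenth at both settings, within the rule's 1.1 kcal/mol; in electronic energy as in free energy, the lower reaction energy belongs to the ethoxycarbonyl member.

How often such an estimate holds was counted on some computed cases of the class; for further cases it may hold less often.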